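Bonds to make and break in `C[C@@H:1]1[C:4](=O)[CH:6]=[C:9]1C1CCC1>>C/[CH:1]=[C:9](/C1CCC1)[CH:6]=[C:4]=O`: C4-C1 breaks and opens the ring, and no bond forms between atoms that were apart in the reactant. Note to self on the starting molecule: it is a four-membered ring ketone with a double bond in the ring. The ring runs C1, C4, C6, C9 and back to C1. C4 is the carbonyl carbon. C6 and C9 are the two ends of the ring double bond. C6 has one hydrogen, and C9 bears a cyclobutyl group. C1 is the stereocentre, the one saturated ring carbon, and it carries a methyl group and a hydrogen. Three more bonds change as drawn: C9-C1 rises to a double bond, C4-C6 rises to a double bond, and C6-C9 drops to a single bond. What comes out is an open-chain ketene. C4 now bears its oxygen and C6 through two double bonds. C1 is now an alkene carbon and no longer a stereocentre, and the new double bond is drawn with the methyl group on the same side as C6.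

For this reaction's class there is a card (a summary in numbers, counted over reactions of one class), made from 41 reactions that we computed ourselves; as drawn, each is an electrocyclic ring opening of a cyclobutenone to a vinylketene; these reactions all start from a 4-methylcyclobutenone with a group at position 3; for each the path counted is the one that forms the new stereogenic double bond in the (Z) form. Electronic energies throughout, at ωB97M-V/def2-TZVP//B3LYP-D3(BJ)/def2-SVP in the gas phase; barriers are measured from the minimum at the reactant end of the path. On the card the middle eight tenths of the barriers run from 27.0 kcal/mol to 31.3 kcal/mol, around a median of 27.9 kcal/mol. Tried on its own members, each left out in turn, the median of the others misses the calculated barrier by 1.0 kcal/mol on the mean; 83% of these estimates lie within two kcal/mol. Estimated from the other members alone, this reaction's barrier is 27.9 kcal/mol. Computed for this reaction itself, the barrier is 32.5 kcal/mol. That lies over the upper end of the span of the card's middle eight tenths. At 4.6 kcal/mol too low, the estimate's miss is larger than the card's mean error of 1.0 kcal/mol. At the saddle point, for C4-C1 the card's middle eight tenths run from 2.08 Å to 2.12 Å, the card's estimate is 2.09 Å, the calculated length 2.12 Å.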